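`CO[C:5]1=[CH:8][C:1](=O)[C@@H:9]1OC(C)(C)C>>CO/[C:5]([CH:8]=[C:1]=O)=[CH:9]/OC(C)(C)C`

`CO[C:5]1=[CH:8][C:1](=O)[C@@H:9]1[Si](C)(C)C>>CO/[C:5]([CH:8]=[C:1]=O)=[CH:9]/[Si](C)(C)C`

One class holds both reactions shown: taken from left to right as drawn, either one is an electrocyclic ring opening of a cyclobutenone to a vinylketene.

The single change between the two reactions is the group on C9: the tert-butoxy member carries a tert-butoxy group there, joined through its oxygen, and the trimethylsilyl member carries a trimethylsilyl group, joined through its silicon. On the left-hand side of each reaction stands a four-membered carbon ring, a cyclobutenone, made up of C1, C8, C5 and C9. C1 is the carbonyl carbon, C5 bears a methoxy group, C5 and C8 share the ring double bond, and C9 closes the ring back to C1. On the right-hand side of each stands an open chain, a vinylketene. In both members, C1-C9 is lost, and that opens the ring. C1-C8 rises to a double bond, so C1 now has double bonds to C8 and to its oxygen. C5-C9 rises to a double bond. C8-C5 drops to a single bond. The changed group sits directly on C9 on both sides. On the left-hand side, C9 is a ring carbon bonded to C1 and C5; on the right-hand side, it is the end carbon of the chain, double-bonded to C5.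

Lower means further towards the negative; at 1.0 kcal/mol or less apart, two reaction energies are too close to call; right-hand side less left-hand side, taken between the reactant and the product, each at its lowest located minimum: that is either member's reaction energy; gas phase and electronic energy are common to the four reaction energies; the structures of reactants and products were optimised once, at B3LYP-D3(BJ)/def2-SVP, and both levels use them.

At B3LYP/def2-SVP, 0.1 kcal/mol is computed as the reaction energy of the tert-butoxy member, 1.0 kcal/mol as that of the trimethylsilyl member: too close to call, the difference being 0.9 kcal/mol.

The tert-butoxy member's reaction energy at B3LYP-D3(BJ)/def2-SVP amounts to -0.8 kcal/mol, the trimethylsilyl member's to 1.2 kcal/mol; the difference comes to 2.0 kcal/mol, and the lower value belongs to the tert-butoxy member.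

The trimethylsilyl member's reaction energy less the tert-butoxy member's equals the energy of an exchange on paper, in which the trimethylsilyl member's reaction runs forwards and the tert-butoxy member's backwards.

The tert-butoxy member's reaction energy shifts by -0.9 kcal/mol between B3LYP/def2-SVP and B3LYP-D3(BJ)/def2-SVP; the trimethylsilyl member's shifts by +0.2 kcal/mol: the difference goes from +0.9 kcal/mol to +2.0 kcal/mol, a change of 1.1 kcal/mol.

The count for this class covers 350 pairs built from 307 reactions: a reaction energy shifts by 0.6 kcal/mol in the median, a difference by 0.4 kcal/mol (sizes only); eight in ten differences change by 0.8 kcal/mol at most; a lower member is named at B3LYP/def2-SVP in 253 pairs; at B3LYP-D3(BJ)/def2-SVP that member stays lower in 238, gives way in none, and the call is too close in 15; the pairs counted for the class include this pair.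

Looking ahead to the next pair of this class, carry the difference at B3LYP/def2-SVP over unchanged; eight times out of ten the difference at B3LYP-D3(BJ)/def2-SVP lies within 0.8 kcal/mol of that; in 238 of the 253 ranked pairs the lower member stays the same; single reaction energies are shifted more, but less than twice as much: 0.6 kcal/mol against 0.4 kcal/mol in the median; agreement between the two settings is counted; the accuracy of either level is a separate matter.

Carried over unchanged, this pair's difference would be off by 1.1 kcal/mol, outside the 0.8 kcal/mol allowed; no ranking can be given at B3LYP/def2-SVP; at B3LYP-D3(BJ)/def2-SVP the tert-butoxy member is the lower.

How often such an estimate holds was counted on some computed cases of the class; for further cases it may hold less often.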